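Let us put the step on the board: `C[N+:1]([B-:2](F)(F)[CH2:7][CH:5]=[CH2:3])=[C:6](C)C>>C[N:1]([B:2](F)F)[C:6](C)(C)[CH2:3][CH:5]=[CH2:7]`.

We read the left side group by group. B2 carries two fluorines, N1 and an allyl group, which is tied to boron through its methylene end C7. N1 carries a methyl group and stands double-bonded to C6, and C6 bears two methyl groups. The formal charges sit side by side, plus on N1 and minus on B2. Along the allyl group, C7 is joined to C5 by a single bond, and C5 is joined to the terminal methylene C3 by a double bond.

The step drawn here, read from left to right, is a transfer of the allyl group from boron to the imine carbon within the adduct of an allylborane with an imine, over a ring of six, giving an aminoborane.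

Now the right side. C6 carries C3 as well as its two methyl groups, and C3 is a methylene between C6 and C5. The double bond of the allyl group stands between C5 and C7. B2 keeps its two fluorines and N1, and neither B2 nor N1 has a formal charge on this side.

Reading across the arrow, C3-C6 forms and C7-B2 breaks. C3-C5 drops to a single bond, C5-C7 rises to a double bond, and N1-C6 drops to a single bond. The atoms B2, N1, C6, C3, C5 and C7 make up the ring of the step.

The path runs in one stage. For the numbers, what follows is electronic energy at B3LYP-D3(BJ)/def2-SVP in the gas phase, with each barrier counted from the minimum at the reactant end of the path, wherever nothing else is named. For the bonds, by bond order is meant the Wiberg bond order in the IAO basis.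

We look at the gap between C3 and C6, and at the link from C7 to B2. Once 1% of the stretch of the path in which the bonds change lies behind, the electronic energy at B3LYP-D3(BJ)/def2-SVP in the gas phase has come to 7.6 kcal/mol above the minimum at the reactant end of the path; C3-C6 measures 2.75 Å (bond order 0.04), C7-B2 measures 1.68 Å (0.82).

Now we turn to the saddle point. Where on the path does the transition state lie? The transition state comes at 47% of the stretch of the path in which the bonds change. How high does it stand? The calculation finds a barrier of 18.4 kcal/mol at B3LYP-D3(BJ)/def2-SVP in the gas phase, in electronic energy, above the minimum at the reactant end of the path. Beside it stands a barrier of 22.8 kcal/mol at ωB97M-V/def2-TZVP//B3LYP-D3(BJ)/def2-SVP in the gas phase, in electronic energy, above the minimum at the reactant end of the path.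

How far have the forming and breaking bonds come at the transition state? At the transition state the two forming and breaking bonds stand, on average, at 45% of their change in bond order; under 40% counts as early and over 60% as late, so it is central; the per cent of the stretch measures something else, the place on the way. The ring of B2, N1, C6, C3, C5 and C7 has the shape of a boat there.

We go on to the far end of the stretch and watch the same atoms, C3 with C6 and C7 with B2. Once 96% of the stretch of the path in which the bonds change lies behind, the electronic energy at B3LYP-D3(BJ)/def2-SVP in the gas phase has come to 3.3 kcal/mol below the minimum at the reactant end of the path; C3-C6 measures 1.61 Å (bond order 0.91), C7-B2 measures 2.53 Å (0.06). From the point at 96% of that stretch the energy has 10.1 kcal/mol yet to fall to the minimum at the product end of the path. The calculation gives a -13.4 kcal/mol reaction energy at B3LYP-D3(BJ)/def2-SVP in the gas phase, in electronic energy, between the minima at the two ends of the path.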